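Question: how high is the barrier for closing `[CH2:8]=[CH:6]/[CH:1]=[CH:5]\[C:4](=[O:2])[Si](OC)(OC)OC` to `CO[Si](OC)(OC)C1=CC=CCO1`, and what does that figure depend on?

C4 carries the trimethoxysilyl group and the oxygen O2. C8 is an unsubstituted methylene end. Between them runs the chain C5, C1, C6, and the double bond C1-C5 is drawn cis. In the product, a six-membered ring, C8-O2 forms. C8-C6, C1-C5 and C4-O2 each drop to a single bond, while C6-C1 and C5-C4 each rise to a double bond.

The forecaster reasoned that a silyl-bearing carbonyl group would be a weak one, cheap to give up as the ring closes. It reasoned that closures of this kind would otherwise lie near balance, and that the weak carbonyl group should tip this one toward the ring. For the barrier it expected the range usual for such six-electron closures, and it thought that the carbonyl group and the cis chain would bring the value down somewhat.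

A word on convention comes ahead of the numbers: energies are given in electronic energy at ωB97M-V/def2-TZVP//B3LYP-D3(BJ)/def2-SVP in the gas phase, unless something else is named, and a barrier is counted from the reactant at its lowest located minimum. For the closure the calculation gives a barrier in electronic energy above the reactant at its lowest located minimum at ωB97M-V/def2-TZVP//B3LYP-D3(BJ)/def2-SVP in the gas phase that comes to 16.7 kcal/mol. On this height, the blind forecast of 21.0 kcal/mol for the barrier in electronic energy above the reactant at its lowest located minimum at ωB97M-V/def2-TZVP//B3LYP-D3(BJ)/def2-SVP in the gas phase lies 4.3 kcal/mol over the calculated value. The ring lies at a reaction energy of -8.7 kcal/mol in electronic energy between the separate, relaxed molecules of the two sides at ωB97M-V/def2-TZVP//B3LYP-D3(BJ)/def2-SVP in the gas phase. The blind forecast of -7.0 kcal/mol for the reaction energy in electronic energy between the separate, relaxed molecules of the two sides at ωB97M-V/def2-TZVP//B3LYP-D3(BJ)/def2-SVP in the gas phase lies 1.7 kcal/mol over the calculated value and counts as a hit.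

Now the same saddle point in the other kinds of energy. Zero-point energy is the vibrational energy that a molecule keeps even in its lowest vibrational state. With it included, going from electronic energy to electronic energy with zero-point energy at B3LYP-D3(BJ)/def2-SVP in the gas phase moves the barrier, counted from the reactant at its lowest located minimum, by 0.1 kcal/mol, which counts as about the same. Going from electronic energy to enthalpy at B3LYP-D3(BJ)/def2-SVP in the gas phase moves the barrier, counted from the reactant at its lowest located minimum, by 0.8 kcal/mol, which counts as about the same. The optimised structures and their frequencies then yield a barrier in free energy (harmonic, 1 atm) above the reactant at its lowest located minimum at ωB97M-V/def2-TZVP//B3LYP-D3(BJ)/def2-SVP in the gas phase that comes to 18.7 kcal/mol. Once the low modes are handled after Grimme, going from electronic energy to free energy (low modes after Grimme, 1 atm) at B3LYP-D3(BJ)/def2-SVP in the gas phase raises the barrier, counted from the reactant at its lowest located minimum, by 1.3 kcal/mol. Changing the standard state as well leaves a barrier in free energy (low modes after Grimme, 1 M) above the reactant at its lowest located minimum at ωB97M-V/def2-TZVP//B3LYP-D3(BJ)/def2-SVP in the gas phase that comes to 18.0 kcal/mol.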